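A: In `C/[N:7]=[C:2](\C)[O:4][C:8](=O)C1CC1`, O4 links C2 and C8. C2 carries a methyl group and a double bond to N7, N7 carries a methyl group, and C8 carries a carbonyl oxygen and a cyclopropyl ring.

B: What must change on the way to `CC(=O)N(C)C(=O)C1CC1`?

A: N7-C8 forms and O4-C8 breaks. C2-O4 rises to a double bond and C2-N7 drops to a single bond. The cyclopropanecarbonyl group moves from O4 to N7.

B: What would one expect from the structures alone?

A: The forecaster reasoned that the shift would be concerted, with no intermediate. It expected an awkward attack of the nitrogen lone pair on C8, with partial charge separation at the saddle point. The forecaster concluded that these two burdens would fix the height of the barrier.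

B: And the energy of the whole step?

A: The forecaster expected the imide to lie below the reactant. It argued that a carbon-oxygen double bond plus a carbon-nitrogen single bond should be favourable over a carbon-nitrogen double bond plus a carbon-oxygen single bond.

B: How high is the climb, then?

A: Here barriers are counted from the reactant at its lowest located minimum; unless something else is named they are given in electronic energy, in the gas phase, at ωB97M-V/def2-TZVP//B3LYP-D3(BJ)/def2-SVP. The calculation finds a barrier of 20.8 kcal/mol in electronic energy above the reactant at its lowest located minimum at ωB97M-V/def2-TZVP//B3LYP-D3(BJ)/def2-SVP in the gas phase. The blind forecast of 32.0 kcal/mol for the barrier in electronic energy above the reactant at its lowest located minimum at ωB97M-V/def2-TZVP//B3LYP-D3(BJ)/def2-SVP in the gas phase lies 11.2 kcal/mol over the calculated value.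

B: And the balance of the step?

A: The step comes with a -15.9 kcal/mol reaction energy in electronic energy between the separate, relaxed molecules of the two sides at ωB97M-V/def2-TZVP//B3LYP-D3(BJ)/def2-SVP in the gas phase. On that balance, the blind forecast of -12.0 kcal/mol for the reaction energy in electronic energy between the separate, relaxed molecules of the two sides at ωB97M-V/def2-TZVP//B3LYP-D3(BJ)/def2-SVP in the gas phase lies 3.9 kcal/mol over the calculated value.

B: From where else can the count start?

A: The path itself starts from another minimum, and from there the count gives a barrier of 18.2 kcal/mol in electronic energy above the minimum at the reactant end of the path at ωB97M-V/def2-TZVP//B3LYP-D3(BJ)/def2-SVP in the gas phase.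

B: Does the method move the number?

A: In the calculation, keeping the structures of the saddle point and of the minima on both sides as B3LYP-D3(BJ)/def2-SVP gave them, the barrier in electronic energy above the reactant at its lowest located minimum in the gas phase is 19.5 kcal/mol at B3LYP-D3(BJ)/def2-SVP, 20.4 kcal/mol at B3LYP/6-31G(d), 23.0 kcal/mol at M06-2X/6-311+G(d,p), 20.7 kcal/mol at ωB97X-D/def2-TZVP and 20.8 kcal/mol at ωB97M-V/def2-TZVP.

B: Set each against the level of the geometry?

A: Take them in turn. First, set against B3LYP-D3(BJ)/def2-SVP, B3LYP/6-31G(d)//B3LYP-D3(BJ)/def2-SVP moves the barrier, counted from the reactant at its lowest located minimum, by 0.9 kcal/mol, which counts as about the same, both in electronic energy in the gas phase. Next, set against B3LYP-D3(BJ)/def2-SVP, M06-2X/6-311+G(d,p)//B3LYP-D3(BJ)/def2-SVP raises the barrier, counted from the reactant at its lowest located minimum, by 3.5 kcal/mol, both in electronic energy in the gas phase. Then, set against B3LYP-D3(BJ)/def2-SVP, ωB97X-D/def2-TZVP//B3LYP-D3(BJ)/def2-SVP raises the barrier, counted from the reactant at its lowest located minimum, by 1.2 kcal/mol, both in electronic energy in the gas phase.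

B: And with a continuum solvent around the molecule?

A: For the first solvent, going from the gas phase to a conductor-like polarizable continuum model of acetonitrile at B3LYP-D3(BJ)/def2-SVP, in electronic energy, lowers the barrier, counted from the reactant at its lowest located minimum, by 1.6 kcal/mol. With its second model, going from the gas phase to the SMD (solvation model based on density) continuum model of acetonitrile at B3LYP-D3(BJ)/def2-SVP, in electronic energy, lowers the barrier, counted from the reactant at its lowest located minimum, by 1.9 kcal/mol. For the other solvent, going from the gas phase to a conductor-like polarizable continuum model of toluene at B3LYP-D3(BJ)/def2-SVP, in electronic energy, moves the barrier, counted from the reactant at its lowest located minimum, by 0.8 kcal/mol, which counts as about the same. With its second model, going from the gas phase to the SMD (solvation model based on density) continuum model of toluene at B3LYP-D3(BJ)/def2-SVP, in electronic energy, lowers the barrier, counted from the reactant at its lowest located minimum, by 1.7 kcal/mol.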